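The ring of `COC(=O)O[C:10]1=[CH:1][CH:9]=[CH:2][CH2:7][S:3](=O)(=O)[CH2:5]1` counts seven atoms, six carbons and the sulfur S3. S3 carries two oxygens and sits between two methylene carbons, C5 and C7. Next to C5 stands C10, which bears the oxygen of the methyl carbonate group and is double-bonded to C1. Next to C7 stands C2, double-bonded to C9, and a single bond joins C1 to C9, so the two ring double bonds are conjugated.

The step as drawn is `COC(=O)O[C:10]1=[CH:1][CH:9]=[CH:2][CH2:7][S:3](=O)(=O)[CH2:5]1>>COC(=O)O[C:10](/[CH:1]=[CH:9]\[CH:2]=[CH2:7])=[CH2:5].O=[S:3]=O`. The step drawn here, read from left to right, is a cheletropic loss of sulfur dioxide from a 2,7-dihydrothiepine 1,1-dioxide to a hexa-1,3,5-triene whose middle double bond is cis along the chain. Both C7-S3 and C5-S3 break, and S3 leaves with its two oxygens. C7-C2, C9-C1 and C10-C5 each rise to a double bond, while C2-C9 and C1-C10 each drop to a single bond.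

From the structures one would expect the electrons of the two breaking bonds to feed directly into the new pi system. The forecaster pictured one concerted, slightly twisted transition state for that reorganisation. The oxygen on C10 should donate into the growing pi system and lower the barrier against a bare hydrocarbon ring. The forecaster reasoned that the longer conjugated chain and the larger ring should both help the bonds stretch in concert. For the reaction energy, the forecaster reasoned that two carbon-sulfur sigma bonds would be lost and that only conjugation and a stronger sulfur-oxygen framework would be gained. It expected the reaction to stay uphill in electronic energy, and it thought the extra conjugation of the triene would pull the balance toward even.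

A number needs a convention. The level is ωB97M-V/def2-TZVP//B3LYP-D3(BJ)/def2-SVP in the gas phase and the energies are given in electronic energy, unless something else is named; a barrier is counted from the reactant at its lowest located minimum. The calculation arrives at a barrier in electronic energy above the reactant at its lowest located minimum at ωB97M-V/def2-TZVP//B3LYP-D3(BJ)/def2-SVP in the gas phase that comes to 34.8 kcal/mol. The blind forecast of 27.0 kcal/mol for the barrier in electronic energy above the reactant at its lowest located minimum at ωB97M-V/def2-TZVP//B3LYP-D3(BJ)/def2-SVP in the gas phase came out 7.8 kcal/mol too low.

The count can also begin elsewhere, which brings a barrier in electronic energy above the minimum at the reactant end of the path at ωB97M-V/def2-TZVP//B3LYP-D3(BJ)/def2-SVP in the gas phase that comes to 34.8 kcal/mol.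

The same geometries can be taken through other levels. The barrier in electronic energy above the reactant at its lowest located minimum in the gas phase, always with the saddle point and the minima on both sides as optimised at B3LYP-D3(BJ)/def2-SVP, comes to 18.6 kcal/mol at B3LYP-D3(BJ)/def2-SVP, 19.3 kcal/mol at B3LYP/6-31G(d), 28.6 kcal/mol at M06-2X/6-311+G(d,p), 31.7 kcal/mol at PBE0-D3(BJ)/def2-TZVP and 34.8 kcal/mol at ωB97M-V/def2-TZVP. The reference for the next three comparisons is the level of the geometries. In electronic energy in the gas phase, the change from B3LYP-D3(BJ)/def2-SVP to B3LYP/6-31G(d)//B3LYP-D3(BJ)/def2-SVP moves the barrier, counted from the reactant at its lowest located minimum, by 0.7 kcal/mol, which counts as about the same. Next, in electronic energy in the gas phase, the change from B3LYP-D3(BJ)/def2-SVP to M06-2X/6-311+G(d,p)//B3LYP-D3(BJ)/def2-SVP raises the barrier, counted from the reactant at its lowest located minimum, by 10.0 kcal/mol. Then, in electronic energy in the gas phase, the change from B3LYP-D3(BJ)/def2-SVP to PBE0-D3(BJ)/def2-TZVP//B3LYP-D3(BJ)/def2-SVP raises the barrier, counted from the reactant at its lowest located minimum, by 13.1 kcal/mol.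

Continuum solvent models come last, two for each of two solvents. Going from the gas phase to a conductor-like polarizable continuum model of acetonitrile at B3LYP-D3(BJ)/def2-SVP, in electronic energy, moves the barrier, counted from the reactant at its lowest located minimum, by 0.5 kcal/mol, which counts as about the same. Going from the gas phase to the SMD (solvation model based on density) continuum model of acetonitrile at B3LYP-D3(BJ)/def2-SVP, in electronic energy, moves the barrier, counted from the reactant at its lowest located minimum, by 0.6 kcal/mol, which counts as about the same. Going from the gas phase to a conductor-like polarizable continuum model of toluene at B3LYP-D3(BJ)/def2-SVP, in electronic energy, moves the barrier, counted from the reactant at its lowest located minimum, by 0.4 kcal/mol, which counts as about the same. Going from the gas phase to the SMD (solvation model based on density) continuum model of toluene at B3LYP-D3(BJ)/def2-SVP, in electronic energy, moves the barrier, counted from the reactant at its lowest located minimum, by 0.3 kcal/mol, which counts as about the same.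

The step leads on to its products. It has a reaction energy in electronic energy between the minima at the two ends of the path at ωB97M-V/def2-TZVP//B3LYP-D3(BJ)/def2-SVP in the gas phase that comes to 17.7 kcal/mol. It also has a reaction energy in electronic energy between the minima at the two ends of the path at B3LYP-D3(BJ)/def2-SVP in the gas phase that comes to 8.0 kcal/mol. Last comes a reaction energy in electronic energy between the separate, relaxed molecules of the two sides at ωB97M-V/def2-TZVP//B3LYP-D3(BJ)/def2-SVP in the gas phase that comes to 20.6 kcal/mol. The blind forecast of 3.0 kcal/mol for the reaction energy in electronic energy between the separate, relaxed molecules of the two sides at ωB97M-V/def2-TZVP//B3LYP-D3(BJ)/def2-SVP in the gas phase came out 17.6 kcal/mol too low.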